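`C/[N+:2]([CH2-:8])=[CH:7]/[C:9](C)=O.FC(F)(F)[CH:3]=[CH2:4]>>C[N:2]1[CH2:8][CH2:4][C@@H:3](C(F)(F)F)[C@H:7]1[C:9](C)=O`

`C/[N+:2]([CH2-:8])=[CH:7]/[C:9](C)=O.CO[CH:3]=[CH2:4]>>CO[C@H:3]1[C@@H:7]([C:9](C)=O)[N:2](C)[CH2:8][CH2:4]1`

The two reactions drawn here belong to one class: read from left to right, each is a 1,3-dipolar cycloaddition of an azomethine ylide to an alkene.

The single change between the two structures lies on C3 of the alkene: the trifluoromethyl member carries a trifluoromethyl group there, and the methoxy member carries a methoxy group, attached through its oxygen. In each alkene, C3 also bears one hydrogen, and C4 is a terminal methylene carbon. The other partner is the same molecule in both reactions, an azomethine ylide. Its N2 bears a methyl group and stands between C8, a methylene carbon drawn with the formal negative charge, and C7, drawn double-bonded to the positively charged N2. C7 carries one hydrogen and an acetyl group, attached through its carbonyl carbon C9. In both members two bonds form, C7-C3 and C8-C4, and no drawn bond breaks; C3-C4 and N2-C7 each drop to a single bond. The varied group thus sits on C3, an atom that gains a bond. Each product is a neutral five-membered ring, a pyrrolidine with a methyl group on nitrogen. Its ring runs through N2, C8, C4, C3 and C7. The acetyl group stands on C7, and the trifluoromethyl or methoxy group stands on the neighbouring ring atom C3.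

The numbers compared are electronic energies in the gas phase; gaps of 1.0 kcal/mol or less are left uncalled; each structure is the one optimised at B3LYP-D3(BJ)/def2-SVP, whatever the level of its energy; the zero of both barriers is the separated molecules.

At M06-2X/def2-TZVP one finds a barrier of 3.6 kcal/mol for the trifluoromethyl member and of 7.0 kcal/mol for the methoxy member; the gap is 3.4 kcal/mol, and the lower barrier is the trifluoromethyl member's.

At ωB97M-V/def2-TZVP, the trifluoromethyl member has a barrier of 3.7 kcal/mol and the methoxy member one of 7.2 kcal/mol, a gap of 3.5 kcal/mol with the trifluoromethyl member as the lower.

The barriers move by +0.1 kcal/mol for the trifluoromethyl member and by +0.2 kcal/mol for the methoxy member between M06-2X/def2-TZVP and ωB97M-V/def2-TZVP; the methoxy member's barrier less the trifluoromethyl member's makes a gap of +3.4 kcal/mol before the change and of +3.5 kcal/mol after, a move of 0.1 kcal/mol.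

Taking the counted pairs of the class together, 93 pairs of 110 reactions, a gap moves by 0.2 kcal/mol in the median where a barrier moves by 0.2 kcal/mol (sizes alone), and by 0.4 kcal/mol or less in eight pairs of ten; of the 60 pairs whose gap is called at M06-2X/def2-TZVP, the order is kept at ωB97M-V/def2-TZVP by 56, turned round by none and too close to call for 4; the count holds this pair too.

Turning to a further pair of the class, the gap at M06-2X/def2-TZVP stands for the gap at ωB97M-V/def2-TZVP, give or take 0.4 kcal/mol in eight cases of ten; against a gap's 0.2 kcal/mol, a barrier's own median move is 0.2 kcal/mol: no more; the 0.4 kcal/mol comes from the spread of the gaps' moves and holds nothing of the error of either level.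

For this pair the gap's move is 0.1 kcal/mol: within the 0.4 kcal/mol of eight in ten; the trifluoromethyl member has the lower barrier at M06-2X/def2-TZVP and at ωB97M-V/def2-TZVP alike: the order holds.

How often such an estimate holds was counted on some computed cases of the class; for further cases it may hold less often.

The members are compared by their exo transition states, and the endo ones are left out.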